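Question: for the step `COC(=O)[c:7]1c(=O)o[cH:2][cH:3][cH:5]1.c1cc([CH:1]=[CH2:4])co1>>COC(=O)[C@:7]12C(=O)O[C@H:2]([CH:3]=[CH:5]1)[CH2:4][C@@H:1]2c1ccoc1`, how high is the barrier, and what becomes of that number when the same structures are taken to other levels of theory?

Two bonds have to be made, C7-C1 and C2-C4, and no bond has to be broken outright. In the ring of `COC(=O)[c:7]1[cH:5][cH:3][cH:2]oc1=O`, C7 carries the ester group and stands next to the ring carbonyl carbon, while C2 is the ring carbon bonded to the ring oxygen. These two atoms are joined through C5 and C3 on one side and through the carbonyl carbon and the ring oxygen on the other. In `[CH2:4]=[CH:1]c1ccoc1`, C1 carries the furan ring and C4 is the methylene end. As the new bonds close, C7-C5 drops to a single bond, C3-C2 drops to a single bond, C1-C4 drops to a single bond, and C5-C3 rises to a double bond. The carbonyl carbon and the ring oxygen remain as a bridge between C7 and C2, C5 and C3 form another bridge, and C1 and C4 form a further one, which gives the bridged product `COC(=O)[C@]12C=C[C@H](C[C@@H]1c1ccoc1)OC2=O`. The step drawn here, read from left to right, is a Diels-Alder reaction of a 2-pyrone with an alkene.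

The barrier of one saddle point can be quoted as several numbers, each correct for its own setting. How high does this saddle point lie? How far does the figure move when the geometries stay fixed and only the energy is evaluated anew? Where does the step end?

To put numbers on this, energies are given in electronic energy at ωB97M-V/def2-TZVP//B3LYP-D3(BJ)/def2-SVP in the gas phase, unless something else is named, and a barrier is counted from the separated molecules. The calculation finds a barrier in electronic energy above the separated molecules at ωB97M-V/def2-TZVP//B3LYP-D3(BJ)/def2-SVP in the gas phase that comes to 15.5 kcal/mol for this saddle point.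

That figure belongs to one choice of method, and the same geometries can serve others. Side by side, keeping the structures of the saddle point and of the minima on both sides as B3LYP-D3(BJ)/def2-SVP gave them, the barrier in electronic energy above the separated molecules in the gas phase is 10.0 kcal/mol at B3LYP-D3(BJ)/def2-SVP, 15.6 kcal/mol at M06-2X/def2-TZVP, 15.0 kcal/mol at ωB97X-D/6-311+G(d,p), 17.4 kcal/mol at ωB97X-D/def2-TZVP and 15.5 kcal/mol at ωB97M-V/def2-TZVP.

Each of these can also be read as a shift against the level that supplied the geometries. Taking the shifts one at a time, going from B3LYP-D3(BJ)/def2-SVP to M06-2X/def2-TZVP//B3LYP-D3(BJ)/def2-SVP, in electronic energy in the gas phase, raises the barrier, counted from the separated molecules, by 5.6 kcal/mol. Next, going from B3LYP-D3(BJ)/def2-SVP to ωB97X-D/6-311+G(d,p)//B3LYP-D3(BJ)/def2-SVP, in electronic energy in the gas phase, raises the barrier, counted from the separated molecules, by 5.0 kcal/mol. Finally, going from B3LYP-D3(BJ)/def2-SVP to ωB97X-D/def2-TZVP//B3LYP-D3(BJ)/def2-SVP, in electronic energy in the gas phase, raises the barrier, counted from the separated molecules, by 7.4 kcal/mol.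

That leaves the end of the path, the bridged product. The step shows a reaction energy of -13.1 kcal/mol in electronic energy between the minima at the two ends of the path at B3LYP-D3(BJ)/def2-SVP in the gas phase. The step shows a reaction energy of -21.9 kcal/mol in electronic energy between the minima at the two ends of the path at ωB97M-V/def2-TZVP//B3LYP-D3(BJ)/def2-SVP in the gas phase.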